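`CC#[C-:5].Cl[C:6](=[CH2:7])[CH:1]=[O:8]`

The forecaster pictured this step as a conjugate addition of a propynyl carbanion to the terminal methylene carbon C7 of an alpha-chloro enal. It expected the acetylide to act as a hard, strongly basic carbon nucleophile. The electron pair pushed through C6 should land on the carbonyl at C1 and on O8, giving an enolate. The forecaster reasoned that the chlorine on C6 should lower the energy of the pi system by induction. That should make this acceptor more reactive than the parent enal. The forecaster judged that the attraction between anion and alkene should be favourable from the start. It also expected the charge flowing into the enolate oxygen to release energy. The forecaster inferred one figure for the barrier above the reactant complex from an anionic carbon attacking a polarized, chlorine-activated acceptor in a polar continuum. The forecaster reasoned that a strongly downhill step with a very reactive nucleophile should pass its saddle point at an early stage. The C5-C7 distance should still be long there, and the methylene carbon should only be starting to pyramidalize. The carbon-oxygen bond should have stretched only slightly. The forecaster assumed that the extra activation by chlorine and the conjugated aldehyde should settle the C5-C7 distance at one definite value. The forecaster concluded that the transition state should be early and not central.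

Partner A is `[C-:5]#CC`, which bears C5, and partner B is `[CH2:7]=[C:6](Cl)[CH:1]=[O:8]`, which bears C1, C6, C7 and O8. C5 bears the formal negative charge and ends a triple bond, and the far carbon of that triple bond carries a methyl group. In partner B, C7 is a methylene end doubly bonded to C6. C6 bears the chlorine and is joined to the aldehyde carbon C1, which is doubly bonded to O8. In the drawn product C5-C7 forms, C6-C1 rises to a double bond, and both C7-C6 and C1-O8 drop to single bonds. The negative charge is then drawn on O8, and the triple bond stays in place.

For the energies of this step, barriers are counted from the complex of the two partners; the geometries were optimised in that medium too; unless something else is named they are given in electronic energy, in a conductor-like polarizable continuum model of dimethyl sulfoxide, at PBE0-D3(BJ)/def2-TZVP//B3LYP-D3(BJ)/ma-def2-SVP (with p functions on hydrogen). How much energy does the whole step release? The calculation gives a -43.1 kcal/mol reaction energy in electronic energy between the minima at the two ends of the path at PBE0-D3(BJ)/def2-TZVP//B3LYP-D3(BJ)/ma-def2-SVP (with p functions on hydrogen) in a conductor-like polarizable continuum model of dimethyl sulfoxide. How high is the saddle point on the way there? The climb comes out as a 2.7 kcal/mol barrier in electronic energy above the complex of the two partners at PBE0-D3(BJ)/def2-TZVP//B3LYP-D3(BJ)/ma-def2-SVP (with p functions on hydrogen) in a conductor-like polarizable continuum model of dimethyl sulfoxide. The blind forecast of 10.0 kcal/mol for the barrier in electronic energy above the complex of the two partners at PBE0-D3(BJ)/def2-TZVP//B3LYP-D3(BJ)/ma-def2-SVP (with p functions on hydrogen) in a conductor-like polarizable continuum model of dimethyl sulfoxide lies 7.3 kcal/mol over the calculated value.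

Next come the frontier orbitals of the two partners. Partner A has the HOMO of partner A at -5.9 eV at B3LYP-D3(BJ)/ma-def2-SVP (with p functions on hydrogen) and the LUMO of partner A at 0.5 eV at B3LYP-D3(BJ)/ma-def2-SVP (with p functions on hydrogen). Partner B has the HOMO of partner B at -7.8 eV at B3LYP-D3(BJ)/ma-def2-SVP (with p functions on hydrogen) and the LUMO of partner B at -2.7 eV at B3LYP-D3(BJ)/ma-def2-SVP (with p functions on hydrogen). The gap from the HOMO of partner B to the LUMO of partner A at B3LYP-D3(BJ)/ma-def2-SVP (with p functions on hydrogen), 8.3 eV, is larger than the gap from the HOMO of partner A to the LUMO of partner B at B3LYP-D3(BJ)/ma-def2-SVP (with p functions on hydrogen), 3.2 eV.

Which way does charge move along the path? In what comes next, the bond orders are of Wiberg's kind, in the IAO basis and the charges are IAO charges, at B3LYP-D3(BJ)/ma-def2-SVP (with p functions on hydrogen). The attacking carbon C5 carries -0.74 e on C5 at the reactant end of the path, then -0.63 e on C5 at the transition state. The carbon under attack, C7, carries -0.20 e on C7 at the reactant end of the path, then -0.18 e on C7 at the transition state. Partner A has given up 0.18 e of charge at the transition state, and partner B has taken up 0.18 e of charge at the transition state.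

The new bond is the next question. The optimised structures give C5-C7 measuring 1.47 Å at the product end of the path. The saddle point of the step has C5-C7 measuring 2.57 Å at the transition state. The forecast of 2.30 Å for C5-C7 is 0.27 Å shorter than the calculated value.

How far have the bonds come at that point? The new bond shows a bond order of 0.19 for C5-C7. C5-C7 has covered 16% of the way to its product bond order. Along the carbon chain and the carbonyl, the calculation has a bond order of 1.13 for C6-C1, a bond order of 1.66 for C7-C6 and a bond order of 1.73 for C1-O8. The blind forecast that the transition state would be early holds: the transition state is early.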